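`C[C:6]1=[CH:4][C@H:8](c2ccccc2)[N:7]=[N:5][CH2:1]1>>C[C:6](/[CH:4]=[CH:8]\c1ccccc1)=[CH2:1].[N:7]#[N:5]`

`COC(=O)O[C:6]1=[CH:4][C@H:8](c2ccccc2)[N:7]=[N:5][CH2:1]1>>COC(=O)O[C:6](/[CH:4]=[CH:8]\c1ccccc1)=[CH2:1].[N:7]#[N:5]`

The two reactions shown share their class: either one, taken from left to right as drawn, is a retro-Diels-Alder loss of dinitrogen from a 3,6-dihydropyridazine to a diene.

Same in the methyl member and the methoxycarbonyloxy member: the left-hand side is one molecule, a six-membered ring running C1, C6, C4, C8, N7, N5 and back to C1, with a phenyl group on C8. The right-hand side is two molecules: dinitrogen, made of N5 and N7, and an open-chain diene, the carbon chain C1, C6, C4, C8. Note the changes once, for both members. Two bonds break: C8-N7 and C1-N5. With those gone the ring is open. C6-C1 rises to a double bond, and so does C8-C4, while C4-C6 drops to a single bond. N5-N7 is drawn double on the left-hand side and triple on the right-hand side.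

The one changed group sits on C6: a methyl group in the methyl member, a methoxycarbonyloxy group, attached through an oxygen, in the methoxycarbonyloxy member. So it stands directly on an atom whose bonds change, on both sides. On the left-hand side, C6 is a ring carbon at one end of the C4-C6 double bond, next to C1, the carbon that holds N5. C8 and N7 lie further off. On the right-hand side, the group is on the inner diene carbon C6, between C1 and C4.

A difference of 1.0 kcal/mol or less is too close to call; above that, the lower reaction energy is the more negative or less positive one; a reaction energy is, for both members, the difference between the separate, relaxed molecules of the two sides, left-hand side subtracted from right-hand side; at neither level is a structure relaxed again: reactants and products stand as optimised at B3LYP-D3(BJ)/def2-SVP; gas phase and electronic energy are common to the four reaction energies.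

The methyl member's reaction energy at B3LYP-D3(BJ)/def2-SVP amounts to -30.1 kcal/mol, the methoxycarbonyloxy member's to -32.3 kcal/mol; the difference comes to 2.2 kcal/mol, and the lower value belongs to the methoxycarbonyloxy member.

At ωB97M-V/def2-TZVP the reaction energy of the methyl member is -34.5 kcal/mol and that of the methoxycarbonyloxy member -36.2 kcal/mol; the methoxycarbonyloxy member's reaction energy is the lower of the two, by 1.7 kcal/mol.

The methoxycarbonyloxy member's reaction energy less the methyl member's equals the energy of an exchange on paper, in which the methoxycarbonyloxy member's reaction runs forwards and the methyl member's backwards.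

The methyl member's reaction energy shifts by -4.4 kcal/mol between B3LYP-D3(BJ)/def2-SVP and ωB97M-V/def2-TZVP; the methoxycarbonyloxy member's shifts by -3.9 kcal/mol; the difference between the two changes by 0.5 kcal/mol, from -2.2 kcal/mol to -1.7 kcal/mol.

For 315 counted pairs from 253 reactions of the class, one reaction energy shifts by 4.5 kcal/mol and a pair's difference by 0.5 kcal/mol (median sizes); in eight pairs out of ten the difference changes by 1.2 kcal/mol at most; 240 pairs can be ranked at B3LYP-D3(BJ)/def2-SVP, and at ωB97M-V/def2-TZVP the ranking is unchanged in 201, reversed in none and lost, as too close, in 39; the pairs counted for the class include this pair.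

For one more pair from the class, the difference at ωB97M-V/def2-TZVP can be put equal to the one at B3LYP-D3(BJ)/def2-SVP, a rule that is off by 1.2 kcal/mol or less eight times out of ten; the lower member stays the lower in 201 of 240 pairs that can be ranked; for a single reaction energy the median shift is 4.5 kcal/mol: at least twice a difference's 0.5 kcal/mol; agreement between the two settings is counted; the accuracy of either level is a separate matter.

This pair: a change of 0.5 kcal/mol in the difference, within the 1.2 kcal/mol that covers eight pairs in ten; and the methoxycarbonyloxy member keeps the lower reaction energy from B3LYP-D3(BJ)/def2-SVP to ωB97M-V/def2-TZVP.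

How often such an estimate holds was counted on some computed cases of the class; for further cases it may hold less often.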